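`[F:2][C:8][F:1].COc1ccc(C(C)(C)[C:4]#[CH:9])cc1>>COc1ccc(C(C)(C)[C:4]2=[CH:9][C@:8]2([F:2])[F:1])cc1`

`[F:2][C:8][F:1].COc1ccccc1C(C)(C)[C:4]#[CH:9]>>COc1ccccc1C(C)(C)[C:4]1=[CH:9][C@:8]1([F:2])[F:1]`

Read from left to right, both reactions drawn here are of one class: each is an addition of a singlet carbene to an alkyne (a cyclopropene forms).

The single change between the two structures is the place of the methoxy group on the benzene ring: in the 4-methoxyphenyl member it stands para to the ring carbon that carries the side chain, in the 2-methoxyphenyl member ortho to that carbon. The side chain is the same in both alkynes: a quaternary carbon with two methyl groups links the ring to C4, and C4 is triply bonded to C9, the terminal carbon, which carries the hydrogen. The partner is the same molecule in both reactions, a carbene whose carbon C8 bears the fluorine atoms F1 and F2 and nothing else. In both members two bonds form, C8-C9 and C8-C4, and no bond breaks. C9-C4 is drawn triple on the left of the arrow and double on the right. The methoxy group lies off the reacting atoms in both members: it stands neither on C4, C8 or C9 nor on an atom next to one of them. The quaternary carbon is what stands next to C4, and the ring begins one atom beyond it. Each product is a cyclopropene, with a three-membered ring. Its ring atoms are C4, C9 and C8: C8 carries F1 and F2, C9 keeps its hydrogen, and C4 keeps the quaternary carbon with its methoxyphenyl ring.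

Both levels use one set of geometries, optimised at B3LYP-D3(BJ)/def2-SVP; which barrier is the lower is said only for gaps over 1.0 kcal/mol; electronic energy and the gas phase apply to every barrier here; either member's barrier starts from the separated molecules.

At B3LYP/def2-SVP one finds a barrier of 10.2 kcal/mol for the 4-methoxyphenyl member and of 9.6 kcal/mol for the 2-methoxyphenyl member; with 0.6 kcal/mol between the two, the barriers are too close to call.

For the 4-methoxyphenyl member the barrier at B3LYP-D3(BJ)/def2-SVP is 5.8 kcal/mol, for the 2-methoxyphenyl member it is 4.0 kcal/mol: the two lie 1.8 kcal/mol apart, and the 2-methoxyphenyl member has the lower barrier.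

Set against B3LYP/def2-SVP, B3LYP-D3(BJ)/def2-SVP moves the 4-methoxyphenyl member's barrier by -4.4 kcal/mol and the 2-methoxyphenyl member's by -5.6 kcal/mol: the gap (the 2-methoxyphenyl member's barrier less the 4-methoxyphenyl member's) goes from -0.6 kcal/mol to -1.8 kcal/mol and so moves by 1.2 kcal/mol.

Taking the counted pairs of the class together, 44 pairs of 32 reactions, the sizes of the moves have these medians: 4.4 kcal/mol for a barrier, 0.5 kcal/mol for a gap; for eight of ten gaps the move is 0.8 kcal/mol or less; of the 12 pairs whose gap is called at B3LYP/def2-SVP, the order at B3LYP-D3(BJ)/def2-SVP is the same in 10, the reverse in none and too close to call in 2; this pair is one of those counted.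

If a further pair of this class is in question, the gap at B3LYP-D3(BJ)/def2-SVP is usually found within 0.8 kcal/mol of the gap at B3LYP/def2-SVP; a barrier by itself moves by 4.4 kcal/mol in the median, at least twice as far as a gap (0.5 kcal/mol); how true either level is lies outside these numbers.

Here the gap moves by 1.2 kcal/mol, which is beyond the allowance of 0.8 kcal/mol; at B3LYP/def2-SVP the two are too close to call; at B3LYP-D3(BJ)/def2-SVP the 2-methoxyphenyl member has the lower barrier.

How often such an estimate holds was counted on some computed cases of the class; for further cases it may hold less often.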